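The bonds to be made in `CC(=O)[C:9]#[N+:5][S-:3].CCC[C:8]#[N:7]>>CCC[c:8]1[s:3][n:5][c:9](C(C)=O)[n:7]1` are C9-N7 and S3-C8, while C9-N5 and N7-C8 are triple bonds in the reactants and ring bonds in the product.

The step drawn here, read from left to right, is a 1,3-dipolar cycloaddition of a nitrile sulfide to a nitrile.

The nitrile sulfide is `CC(=O)[C:9]#[N+:5][S-:3]`, and its reacting unit runs from C9 through N5 to S3. C9 is joined to N5 by a triple bond, and N5 is joined to S3 by a single bond. N5 carries a formal positive charge and S3 a formal negative charge, and the two ends of the unit are C9 and S3. C9 also bears an acetyl group, attached through its carbonyl carbon, and S3 bears no substituent. The partner is `CCC[C:8]#[N:7]`, butanenitrile, which has no formal charges. Its C8 is joined to N7 by a triple bond and bears an unbranched propyl group, and N7 bears no substituent. The two ends of the nitrile sulfide meet the two atoms of this triple bond: C9 pairs with N7, and S3 pairs with C8. The acetyl-bearing carbon thus becomes bonded to the nitrile nitrogen, and the sulfur to the propyl-bearing carbon. The acetyl and propyl groups keep all their bonds as drawn. Every atom of both reactants stays in the product, and no bond breaks as drawn.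

The product `CCC[c:8]1[n:7][c:9](C(C)=O)[n:5][s:3]1` holds a new five-membered thiadiazole ring. N7 now links C8 and C9, S3 now links N5 and C8, and the formal charges of the nitrile sulfide are gone.

Both barriers count from the separated molecules, at B3LYP-D3(BJ)/def2-SVP, with geometries and harmonic frequencies of that level, as ideal gases at 298.15 K and 1 atm each; in this class two molecules meet at the saddle point. A Gibbs free energy of activation adds to the electronic barrier the changes in zero-point energy, thermal enthalpy and, times minus the temperature, entropy. 2.6 kcal/mol in electronic energy, 16.4 kcal/mol in free energy: a correction of +13.8 kcal/mol. By itself the entropy term is +13.3 kcal/mol: two molecules that moved freely are one unit at the saddle point, and that motion is now vibration. 30 reactions counted for the class: a median correction of +12.6 kcal/mol, four in five between +11.7 kcal/mol and +13.9 kcal/mol; here it lies inside that range. Among these reactions a correction of +12.6 kcal/mol brought the electronic barrier to the one in free energy, within a margin of 1.3 kcal/mol, in at least four cases in five. For this reaction the sum is 15.2 kcal/mol, the computed barrier 16.4 kcal/mol: a gap of 1.2 kcal/mol, inside the margin.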